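Exam question: in the step `N#Cc1cccc([C@H:11]2[CH:1]=[CH:8][CH2:7][CH:4]=[CH:3]2)c1>>N#Cc1cccc(-[c:11]2[cH:1][cH:8][cH:7][cH:4][cH:3]2)c1.[H][H]`, which bonds change, and between which named atoms? As drawn, from left to right, this step is a loss of dihydrogen from a cyclohexa-1,4-diene to an arene.

H11-H7 forms, while H11-C11 and C7-H7 break: one new bond, made from two hydrogens that sit on two different carbons. The reactant holds a six-membered carbon ring of C11, C1, C8, C7, C4 and C3, with C1-C8 and C4-C3 drawn as its two double bonds. C11 and C7 stand opposite each other in that ring, C11 joined to C1 and C3, and C7 joined to C8 and C4. C11 carries H11 and a phenyl ring, and on that phenyl ring a cyano group stands meta to the link between the rings. C7 is a methylene carbon, with H7 and one further hydrogen. C11-C1, C11-C3, C8-C7 and C7-C4 are drawn single in the reactant and gain double-bond character. C1-C8 and C4-C3 end as ring bonds of the new benzene ring. The organic product is a biphenyl with the cyano group on one ring, and the second product is dihydrogen.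

All barriers rest on electronic energies from B3LYP-D3(BJ)/def2-SVP; no structure was relaxed in a solvent model: each such model acts on the gas-phase geometries as they are; each barrier stands above the reactant at its lowest located minimum. From the gas phase to a conductor-like polarizable continuum model of toluene this step's barrier goes from 45.6 kcal/mol to 45.4 kcal/mol; that makes a shift of -0.2 kcal/mol. Taking the 117 counted steps of the class together, the same change of medium shifts the barrier by -0.2 kcal/mol in the median, and by -0.3 kcal/mol to -0.1 kcal/mol in eight of ten; this step is one of the counted; it lies within that span. When a further step of the class is taken up, take 0.2 kcal/mol off the value in the gas phase, and the result estimates that step's barrier in the conductor-like model of toluene, the margin being 0.1 kcal/mol (so far does the span reach from its median); that margin is on the change of medium alone. Put to this step, the rule gives 45.6 kcal/mol less 0.2 kcal/mol, or 45.4 kcal/mol: to the tenth the barrier computed in the conductor-like model of toluene; the barrier in the gas phase, left as it is, lies 0.2 kcal/mol from the value computed in the conductor-like model of toluene.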